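The bonds to be made and broken are named by the atom labels in this scheme: `Fc1ccc([C:4]#[N+:9][CH2-:1])cc1.C[C:3]#[C:5]c1ccoc1>>C[C:3]1=[C:5](c2ccoc2)[C:4](c2ccc(F)cc2)=[N:9][CH2:1]1`. The step drawn here, read from left to right, is a 1,3-dipolar cycloaddition of a nitrile ylide to an alkyne. C4-C5 and C1-C3 are the two bonds that form, and no bond breaks outright. Two molecules stand on the left. One is `[CH2-:1][N+:9]#[C:4]c1ccc(F)cc1`, a chain of three reacting atoms: C4, N9 and C1. C4 carries a benzene ring, with a fluorine atom on the ring carbon opposite the point of attachment, and a triple bond as drawn joins C4 to N9. N9 bears the formal positive charge. C1 is a methylene end, held to N9 by a single bond as drawn, and it bears the formal negative charge. The other molecule is `C[C:3]#[C:5]c1ccoc1`, whose reacting atoms are the two carbons of its triple bond, C3 and C5. C3 carries a methyl group. C5 carries a furan ring, attached through a ring carbon that has no bond to the oxygen. The two alkyne carbons differ, so the labels matter: C4 bonds to C5, the carbon with the furan ring, and C1 bonds to C3, the carbon with the methyl group. The product, `C[C:3]1=[C:5](c2ccoc2)[C:4](c2ccc(F)cc2)=[N:9][CH2:1]1`, is a neutral five-membered ring of C1, C3, C5, C4 and N9, with no formal charge left on any atom. C5-C3 drops to a double bond in that ring, and the link between C4 and N9 is now drawn as a double bond. C1 is a ring methylene between N9 and C3, while the methyl group, the furan ring and the fluorinated benzene ring stay on C3, C5 and C4. Both barriers count from the separated molecules, at B3LYP-D3(BJ)/def2-SVP in the gas phase, with geometries and harmonic frequencies of that level; in this class two molecules meet at the saddle point. Zero-point energy is what a molecule's vibrations keep at absolute zero; a barrier takes in its change from starting point to saddle point. 7.2 kcal/mol in electronic energy, 8.0 kcal/mol with zero-point energy: a correction of +0.8 kcal/mol. In the 31 reactions counted for this class the median correction is +0.7 kcal/mol, four in five from +0.4 kcal/mol to +1.1 kcal/mol. Adding 0.7 kcal/mol to the electronic barrier of each of these reactions gave the one with zero-point energy to within 0.4 kcal/mol in at least four cases in five: the margin to keep. For this reaction the sum is 7.9 kcal/mol, the computed barrier 8.0 kcal/mol: a gap of 0.1 kcal/mol, inside the margin.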